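The forecaster thought first of a four-membered carbon ring that would open into a chain with two double bonds. I write the reactant down myself: `C[CH:8]1[CH:9](O)[CH:1]=[CH:6]1`. The product is `C/[CH:8]=[CH:6]\[CH:1]=[CH:9]/O`. I read the drawn structures. C8 carries the methyl group. C9 carries the hydroxyl group. C9-C8 breaks. C9-C1 rises to a double bond. C1-C6 drops to a single bond. C6-C8 rises to a double bond. No atoms become joined that were apart in the reactant.

Now the forecaster's reasoning toward a barrier. The forecaster reasoned that both substituents would turn inward as the two ring carbons rotate. It reasoned that the hydroxyl group should want to turn outward, and that forcing it inward should cost extra energy. The methyl group was expected to add a further penalty of its own. The forecaster argued that the ring's relief would arrive only once the bond is stretched and the rotation advanced. So the barrier was expected to stand above that of a ring without substituents.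

Next, the geometry. The forecaster pictured the breaking bond as stretched beyond its value in the ring but short of full separation. The forecaster judged that the conjugation of the open chain would be only partly developed at the saddle point. From both thoughts it reasoned that the transition state should be central.

The saddle point and the energies are the RGD1 data set's: electronic energies at B3LYP-D3/TZVP in the gas phase, each side as the set optimised it. The set assigned the saddle point to this reaction with a trained classifier and reports no path followed from it at a DFT level. Bond orders (Wiberg, IAO basis) and IAO charges are ours, at B3LYP-D3(BJ)/def2-SVP on the set's geometries. The set lists the step the other way round, so the barrier at the set's level is counted from the set's energies of the saddle point and of the side told here as the reactant.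

I take the breaking bond before anything else. The optimised saddle point has C9-C8 measuring 2.25 Å at the transition state. On that distance: the forecast of 2.15 Å for C9-C8 was 0.10 Å too short, which counts as a hit.

Then the bond orders, since they tell me what the ring looks like there. The breaking bond shows a C9-C8 bond order of 0.51. Its two neighbours show a C9-C1 bond order of 1.32 and a C6-C8 bond order of 1.36. The former ring double bond has a C1-C6 bond order of 1.57. As a share of the change: C9-C8 has made 49% of its change in bond order. The blind forecast that the transition state would be central holds: this is a central transition state.

Energies come now. I note the balance between the two sides, and the calculation finds a reaction energy of -18.0 kcal/mol. For the way back I write down a reverse barrier above the product that comes to 62.6 kcal/mol. The forward climb comes out as a barrier above the reactant that comes to 44.6 kcal/mol. Set against that number, the blind forecast of 39.0 kcal/mol for the barrier was 5.6 kcal/mol too low.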